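Ask yourself which bonds have to be made and broken in this step: `C[C@H]1C[N:9]([Si:7](C)(C)C)[C:5]1=[O:4]>>C[C@H]1C[N:9]=[C:5]1[O:4][Si:7](C)(C)C`. Si7-O4 forms and Si7-N9 breaks. What happens to the atoms in between? N9-C5 rises to a double bond, and C5-O4 drops to a single bond. As drawn, from left to right, this step is a 1,3-shift of a silyl group from nitrogen to oxygen.

Now read the structures with me. On the left, Si7 carries three methyl groups and sits on N9, and O4 is double-bonded to C5. N9 and O4 are both bound to C5, so Si7 moves between two atoms that are each one bond from C5. N9 and C5 belong to a four-membered ring, and you can see that ring drawn on both sides. The ring carbon with the methyl group and the ring methylene appear nowhere in the list of bonds that change.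

So what do you want to know? How high is the saddle point between these two structures, and how far does that number differ from level to level? And what energy separates the two sides at each level?

The saddle point and the minima on both sides were optimised at B3LYP-D3(BJ)/def2-SVP. The other two levels, B3LYP/6-31G(d) and PBE0-D3(BJ)/def2-TZVP, are single points on those geometries. Energies are given in electronic energy at B3LYP-D3(BJ)/def2-SVP in the gas phase, unless something else is named, and a barrier is counted from the reactant at its lowest located minimum.

We take the shifts ahead of the barriers. Start with the level whose name opens like that of the geometry's own level. Set against B3LYP-D3(BJ)/def2-SVP, B3LYP/6-31G(d)//B3LYP-D3(BJ)/def2-SVP lowers the barrier, counted from the reactant at its lowest located minimum, by 2.2 kcal/mol, both in electronic energy in the gas phase. And the remaining level? Set against B3LYP-D3(BJ)/def2-SVP, PBE0-D3(BJ)/def2-TZVP//B3LYP-D3(BJ)/def2-SVP lowers the barrier, counted from the reactant at its lowest located minimum, by 2.3 kcal/mol, both in electronic energy in the gas phase.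

What barrier does each level give, then? With the saddle point and the minima on both sides kept as optimised at B3LYP-D3(BJ)/def2-SVP, the barrier in electronic energy above the reactant at its lowest located minimum in the gas phase comes to 38.8 kcal/mol at B3LYP-D3(BJ)/def2-SVP, 36.6 kcal/mol at B3LYP/6-31G(d) and 36.4 kcal/mol at PBE0-D3(BJ)/def2-TZVP.

Now turn to the two sides of the step, in the same order of levels. First comes a 12.5 kcal/mol reaction energy in electronic energy between the separate, relaxed molecules of the two sides at B3LYP-D3(BJ)/def2-SVP in the gas phase. Next comes a 9.1 kcal/mol reaction energy in electronic energy between the separate, relaxed molecules of the two sides at B3LYP/6-31G(d)//B3LYP-D3(BJ)/def2-SVP in the gas phase. The third entry is a 10.6 kcal/mol reaction energy in electronic energy between the separate, relaxed molecules of the two sides at PBE0-D3(BJ)/def2-TZVP//B3LYP-D3(BJ)/def2-SVP in the gas phase.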